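`O=[CH:9][CH2:8][C@H]1CO1`

The bonds change within a ring of four atoms at the saddle point: H9, C9, C8 and H8. In the reactant `O=[CH:9][CH2:8][C@H]1CO1` the aldehyde carbon C9 carries H9, and the neighbouring carbon C8, which links the aldehyde group to the three-membered epoxide ring, carries H8. The two hydrogens sit on adjacent carbons. In the products they are joined to each other as `[H][H]`, and the carbon skeleton is left as `O=[C:9]=[CH:8][C@H]1CO1`. Reading the two sides against each other gives the bookkeeping of the step. C9-H9 breaks. C8-H8 breaks. H9-H8 forms. C9-C8, drawn single in the aldehyde, rises to a double bond in the product, where C9 holds two double bonds, one to oxygen and one to C8. The epoxide ring and its stereocentre are drawn the same on both sides and take no part in the list of changing bonds.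

Two bonds to hydrogen are given up and one new bond is made within this ring, which leads to the questions of the text. How high is the barrier of such an elimination of dihydrogen? How does the number differ when the energy is evaluated again at other levels, as single points on the same optimised structures? An energy needs its convention before it can be read: the level is B3LYP-D3(BJ)/def2-SVP in the gas phase and the energies are given in electronic energy, unless something else is named; a barrier is counted from the minimum at the reactant end of the path.

The shifts are taken level by level, starting with the one whose name differs from the geometry's own level only by the dispersion term. Here, in electronic energy in the gas phase, the change from B3LYP-D3(BJ)/def2-SVP to B3LYP/def2-SVP//B3LYP-D3(BJ)/def2-SVP moves the barrier, counted from the minimum at the reactant end of the path, by 0.0 kcal/mol, which counts as about the same. Next is a level with another name for both of its parts: in electronic energy in the gas phase, the change from B3LYP-D3(BJ)/def2-SVP to M06-2X/def2-TZVP//B3LYP-D3(BJ)/def2-SVP raises the barrier, counted from the minimum at the reactant end of the path, by 4.0 kcal/mol. For the remaining level, in electronic energy in the gas phase, the change from B3LYP-D3(BJ)/def2-SVP to ωB97M-V/def2-TZVP//B3LYP-D3(BJ)/def2-SVP raises the barrier, counted from the minimum at the reactant end of the path, by 3.6 kcal/mol.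

The barriers themselves are set out in the same order of levels: with the saddle point and the minima on both sides kept as optimised at B3LYP-D3(BJ)/def2-SVP, the barrier in electronic energy above the minimum at the reactant end of the path in the gas phase comes to 78.3 kcal/mol at B3LYP-D3(BJ)/def2-SVP, 78.2 kcal/mol at B3LYP/def2-SVP, 82.2 kcal/mol at M06-2X/def2-TZVP and 81.8 kcal/mol at ωB97M-V/def2-TZVP.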